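The reaction is `C[c:7]1[n:1][cH:8][cH:4][n:9][n:6]1.CNC(=O)[CH:3]=[CH2:11]>>CNC(=O)[C@H:3]1[C@@H:4]2[CH:8]=[N:1][C@@:7](C)([N:6]=[N:9]2)[CH2:11]1`. The ring of `C[c:7]1[n:1][cH:8][cH:4][n:9][n:6]1` holds six atoms, three of them nitrogen, and its one substituent is a methyl group on C7. C7 stands between N1 and N6. C4 and C8 each carry a hydrogen; C4 is bonded to N9, C8 is bonded to N1, and N6 and N9 are bonded to each other. C7 and C4 stand opposite each other in the ring as drawn, linked on one path through N6 and N9 and on the other through N1 and C8. In `[CH2:11]=[CH:3]C(=O)NC` the alkene carbon C3 bears the carbonyl of the amide, whose nitrogen carries a methyl group, and C11 is a bare methylene end.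

The product `CNC(=O)[C@@H:3]1[CH2:11][C@@:7]2(C)[N:1]=[CH:8][C@@H:4]1[N:9]=[N:6]2` shows where these ends go. The methylene end C11 is bonded to C7, the ring carbon with the methyl group, and C3, the carbon with the amide, is bonded to C4, the ring carbon with a hydrogen. Two new bonds therefore join the alkene to opposite atoms of the ring. C7 and C4 become bridgeheads, with four neighbours each: C7 has the methyl group, N1, N6 and C11, and C4 has a hydrogen, C8, N9 and C3. Three bridges link them, one of N6 and N9, one of N1 and C8, and one of C3 and C11. Each pair of bridges closes a six-membered ring. All atoms of both reactants stay in the product, and the two nitrogens N6 and N9 remain bonded to each other. C3, C4 and C7 are drawn as stereocentres.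

No structure was relaxed in a solvent: each number there rests on single points at the gas-phase geometries and is set against the gas phase; energies are electronic, at B3LYP-D3(BJ)/def2-SVP, the barrier counted from the complex of the two partners; 0.5 kcal/mol or less counts as about the same. For this step the calculation finds a barrier of 21.9 kcal/mol in the gas phase. In acetonitrile the conductor-like model raises the barrier by 0.4 kcal/mol and SMD raises it by 0.9 kcal/mol: the first counts as about the same as in the gas phase. In toluene the conductor-like model raises the barrier by 0.1 kcal/mol and SMD raises it by 1.4 kcal/mol: the first counts as about the same as in the gas phase. Between the two solvents in the conductor-like model the barrier differs by 0.3 kcal/mol, which counts as about the same. The amide group stays on C3 and the methyl group stays on C7 in the step as drawn. The charges are IAO charges. The labelled atoms are, as drawn, C7, N1, C8, C4, N9 and N6 of the six-membered ring and C3 and C11 of the alkene; at them C7-C11 and C4-C3 form, C7-N6, N9-C4, C7-N1, C8-C4 and C11-C3 each drop to a single bond, and N6-N9 and N1-C8 each rise to a double bond. The labelled atoms bear about as much charge, whatever its sign, at the transition state as at the reactant end of the path. Take 100 steps computed alike whose labelled atoms bear about as much charge, signs aside, at the transition state: acetonitrile in the conductor-like model lowers the barrier in 51 of them, leaves it about the same in 33 and raises it in 16; this step is among the 33 with about the same barrier; in SMD acetonitrile raises this step's barrier.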